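As drawn in `C/[CH:7]=[CH:1]/[CH2:6][O:9]/[CH:8]=[CH:3]\c1ccc(Cl)cc1>>C[C@H:7]([CH:1]=[CH2:6])[C@H:3](c1ccc(Cl)cc1)[CH:8]=[O:9]`, C7 carries a methyl group, C3 carries a para-chlorophenyl group, and O9 bridges C6 and C8. C3-C7 forms and O9-C6 breaks. C8-O9 and C6-C1 rise to double bonds; C3-C8 and C1-C7 drop to single bonds. As drawn, from left to right, this step is a Claisen-type [3,3]-sigmatropic rearrangement of an allyl vinyl or allyl aryl ether, sulfide or amine. The reacting atoms form a ring of six atoms at the transition state, with a boat shape.

The forecaster reasoned that a boat should need more energy than a chair, since the methyl and aryl groups would lie eclipsed with each other (a mistake, as the drawn alkene geometries set each over a hydrogen in the boat) and overlap across the forming bond would be poorer. The barrier was expected to lie above that of a plain allyl vinyl ether passing through a chair. Conjugation of the aryl group with the C3-C8 double bond should stabilise the reactant and should be partly lost at the transition state. That aryl group should also delocalise partial radical or charge character at C3, and the methyl group on C7 should donate mildly. The forecaster judged that these effects would roughly offset. For the reaction energy, the forecaster reasoned that a strong carbonyl bond and a new carbon-carbon single bond would replace a carbon-oxygen single bond and a carbon-carbon double bond. This exchange should make the step downhill, but the lost aryl conjugation and the new bond between two substituted carbons should trim the gain.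

Unless the sentence names something else, read every energy as electronic energy at ωB97M-V/def2-TZVP on geometries from B3LYP-D3(BJ)/def2-SVP in the gas phase and every barrier as measured from the reactant at its lowest located minimum. The boat saddle point has a barrier of 34.2 kcal/mol at ωB97M-V/def2-TZVP//B3LYP-D3(BJ)/def2-SVP in the gas phase, in electronic energy, above the reactant at its lowest located minimum. The blind forecast of 33.0 kcal/mol for the barrier in electronic energy above the reactant at its lowest located minimum at ωB97M-V/def2-TZVP//B3LYP-D3(BJ)/def2-SVP in the gas phase proved 1.2 kcal/mol too low, which counts as a hit.

The kind of energy comes next. Counting zero-point energy leads to a barrier of 32.5 kcal/mol at ωB97M-V/def2-TZVP//B3LYP-D3(BJ)/def2-SVP in the gas phase, in electronic energy with zero-point energy, above the reactant at its lowest located minimum. Enthalpy yields a barrier of 32.1 kcal/mol at ωB97M-V/def2-TZVP//B3LYP-D3(BJ)/def2-SVP in the gas phase, in enthalpy, above the reactant at its lowest located minimum. The harmonic treatment of free energy gives a barrier of 34.3 kcal/mol at ωB97M-V/def2-TZVP//B3LYP-D3(BJ)/def2-SVP in the gas phase, in free energy (harmonic, 1 atm), above the reactant at its lowest located minimum. The other standard state has a barrier of 34.3 kcal/mol at ωB97M-V/def2-TZVP//B3LYP-D3(BJ)/def2-SVP in the gas phase, in free energy (harmonic, 1 M), above the reactant at its lowest located minimum. The treatment of low modes after Grimme gives each vibration an entropy between that of a harmonic oscillator and that of a free rotor, closer to the rotor the softer the vibration, and keeps zero-point energy and enthalpy harmonic. This treatment brings a barrier of 33.5 kcal/mol at ωB97M-V/def2-TZVP//B3LYP-D3(BJ)/def2-SVP in the gas phase, in free energy (low modes after Grimme, 1 atm), above the reactant at its lowest located minimum. Its counterpart for the other standard state is a barrier of 33.5 kcal/mol at ωB97M-V/def2-TZVP//B3LYP-D3(BJ)/def2-SVP in the gas phase, in free energy (low modes after Grimme, 1 M), above the reactant at its lowest located minimum.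

The functional is the next thing to vary, on unchanged structures. Side by side, with the saddle point and the minima on both sides kept as optimised at B3LYP-D3(BJ)/def2-SVP, the barrier in electronic energy above the reactant at its lowest located minimum in the gas phase comes to 26.7 kcal/mol at B3LYP-D3(BJ)/def2-SVP, 35.7 kcal/mol at M06-2X/def2-TZVP, 31.2 kcal/mol at PBE0-D3(BJ)/def2-SVP, 31.8 kcal/mol at ωB97X-D/6-311+G(d,p) and 34.2 kcal/mol at ωB97M-V/def2-TZVP. First, from B3LYP-D3(BJ)/def2-SVP to PBE0-D3(BJ)/def2-SVP//B3LYP-D3(BJ)/def2-SVP the barrier, counted from the reactant at its lowest located minimum, rises by 4.5 kcal/mol; both barriers are in electronic energy in the gas phase. Next, from B3LYP-D3(BJ)/def2-SVP to ωB97X-D/6-311+G(d,p)//B3LYP-D3(BJ)/def2-SVP the barrier, counted from the reactant at its lowest located minimum, rises by 5.1 kcal/mol; both barriers are in electronic energy in the gas phase. Finally, from B3LYP-D3(BJ)/def2-SVP to M06-2X/def2-TZVP//B3LYP-D3(BJ)/def2-SVP the barrier, counted from the reactant at its lowest located minimum, rises by 9.0 kcal/mol; both barriers are in electronic energy in the gas phase.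

Continuum solvent comes last. Here the barrier, counted from the reactant at its lowest located minimum, moves by 0.0 kcal/mol on the way from the gas phase into the SMD (solvation model based on density) continuum model of acetonitrile, at B3LYP-D3(BJ)/def2-SVP, in electronic energy: the two values count as about the same. Then the barrier, counted from the reactant at its lowest located minimum, moves by 0.5 kcal/mol on the way from the gas phase into a conductor-like polarizable continuum model of toluene, at B3LYP-D3(BJ)/def2-SVP, in electronic energy: the two values count as about the same. Likewise, the barrier, counted from the reactant at its lowest located minimum, moves by 0.3 kcal/mol on the way from the gas phase into the SMD (solvation model based on density) continuum model of toluene, at B3LYP-D3(BJ)/def2-SVP, in electronic energy: the two values count as about the same.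

What remains is where the step leads. The path ends in a reaction energy of -15.5 kcal/mol at ωB97M-V/def2-TZVP//B3LYP-D3(BJ)/def2-SVP in the gas phase, in electronic energy, between the minima at the two ends of the path. The same path has a reaction energy of -12.8 kcal/mol at B3LYP-D3(BJ)/def2-SVP in the gas phase, in electronic energy, between the minima at the two ends of the path. Another count gives a reaction energy of -14.1 kcal/mol at ωB97M-V/def2-TZVP//B3LYP-D3(BJ)/def2-SVP in the gas phase, in electronic energy, between the reactant and the product, each at its lowest located minimum. The blind forecast of -15.0 kcal/mol for the reaction energy in electronic energy between the reactant and the product, each at its lowest located minimum at ωB97M-V/def2-TZVP//B3LYP-D3(BJ)/def2-SVP in the gas phase proved 0.9 kcal/mol too low, which counts as a hit.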